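`C=[CH:4][NH:5][C:9](O)=[CH2:2]`

The ring in which the bonds change holds four atoms at the saddle point, C2, C4, N5 and C9, and the step is drawn as `C=[CH:4][NH:5][C:9](O)=[CH2:2]>>[H]/[N:5]=[C:9](\O)[CH2:2][CH:4]=C`. The class of this step gathers steps that start from one molecule, drawn from two public data sets and recomputed at one level, in each of which, as here, a carbon-carbon bond forms, a carbon-nitrogen bond breaks, a carbon-nitrogen single bond becomes a double bond and a carbon-carbon double bond becomes a single bond. The class takes in which changing bonds share an atom and leaves out all else in a structure; in size the members go up to 10 non-hydrogen atoms. The reactant is an open chain with N5 in its middle. N5 carries one hydrogen and two carbon arms. One arm is a vinyl group, joined through C4, which bears one hydrogen and a double bond to a terminal methylene group. The other arm starts at C9, which bears a hydroxyl group and a double bond to C2, and C2 is a methylene end with two hydrogens. Along the chain, C2 and C4 are three bonds apart, through C9 and N5, and those three bonds are the ones that change besides the new one. C4-C2 forms and N5-C4 is lost. N5-C9 rises to a double bond and C9-C2 drops to a single bond. The product is an open chain in which the vinyl group stands on C2, now a methylene link between C9 and C4. C4 bears C2 in place of N5. N5 is now a chain end with one hydrogen on it. C9 now bears N5 by a double bond, C2 by a single bond, and its hydroxyl group. The two barriers told here count from the minimum at the reactant end of the path; in this class one molecule passes through the saddle point; all at B3LYP-D3(BJ)/def2-SVP in the gas phase, the geometries and harmonic frequencies too. Zero-point energy is what a molecule's vibrations keep at absolute zero; a barrier takes in its change from starting point to saddle point. A correction of -2.1 kcal/mol leads from this step's barrier of 69.5 kcal/mol in electronic energy to 67.4 kcal/mol with zero-point energy. 194 of this class's steps give a median correction of -2.3 kcal/mol; their middle four fifths span -3.1 kcal/mol to -1.6 kcal/mol; the step told here lies inside that range. An estimate for a further step of the class: its electronic barrier with 2.3 kcal/mol taken off, give or take 0.8 kcal/mol; at least four counted steps in five bear that out. Here: 69.5 kcal/mol less 2.3 kcal/mol leaves 67.2 kcal/mol, against 67.4 kcal/mol computed: 0.2 kcal/mol apart, inside the margin.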